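The reactant `NO[C:4]1=[N:7][CH:8]=[C:3](O)C1` is a five-membered ring made of C4, N7, C8, C3 and one methylene carbon. C4 carries an aminooxy group through its oxygen and is drawn with a double bond to N7. C3 carries a hydroxyl group and is drawn with a double bond to C8. The methylene carbon is bonded to both C4 and C3, so these two carbons are neighbours but one across the ring. In the product `NO[C:4]12C[C:3]1(O)[CH:8]=[N:7]2` the two are joined directly. C4-C3 forms, and a cyclopropane made of C4, C3 and the methylene carbon appears, fused to the nitrogen-containing remainder. The drawn double bonds move in the same step. C4-N7 drops to a single bond. C3-C8 drops to a single bond. C8-N7 rises to a double bond. Both substituents stay where they were, each now on a carbon shared by two small rings. At the saddle point the reacting atoms C4 and C3 form a ring of three atoms with the methylene carbon, which does not itself react.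

The saddle point and the minima on both sides of it were optimised at B3LYP-D3(BJ)/def2-SVP in the gas phase. The other levels are single points on those same structures. Two things are open. How high is the climb for this ring closure? How much does the number move when the level is exchanged while the structures are kept?

For what comes next, energies are given in electronic energy at B3LYP-D3(BJ)/def2-SVP in the gas phase, unless something else is named, and a barrier is counted from the minimum at the reactant end of the path. At the geometry's own level, the closure has a barrier in electronic energy above the minimum at the reactant end of the path at B3LYP-D3(BJ)/def2-SVP in the gas phase that comes to 75.5 kcal/mol. Single points on the same structures show a barrier in electronic energy above the minimum at the reactant end of the path at B3LYP/def2-SVP//B3LYP-D3(BJ)/def2-SVP in the gas phase that comes to 75.3 kcal/mol. The third level yields a barrier in electronic energy above the minimum at the reactant end of the path at ωB97M-V/def2-TZVP//B3LYP-D3(BJ)/def2-SVP in the gas phase that comes to 73.2 kcal/mol.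

The energy difference between the two ends of the path is the second quantity. The geometry's own level finds a 62.9 kcal/mol reaction energy in electronic energy between the minima at the two ends of the path at B3LYP-D3(BJ)/def2-SVP in the gas phase. Next stands a 62.6 kcal/mol reaction energy in electronic energy between the minima at the two ends of the path at B3LYP/def2-SVP//B3LYP-D3(BJ)/def2-SVP in the gas phase. The third entry is a 58.6 kcal/mol reaction energy in electronic energy between the minima at the two ends of the path at ωB97M-V/def2-TZVP//B3LYP-D3(BJ)/def2-SVP in the gas phase.

The shifts of the barrier against the geometry's own level come in the same order. Going from B3LYP-D3(BJ)/def2-SVP to B3LYP/def2-SVP//B3LYP-D3(BJ)/def2-SVP, in electronic energy in the gas phase, moves the barrier, counted from the minimum at the reactant end of the path, by 0.2 kcal/mol, which counts as about the same. Going from B3LYP-D3(BJ)/def2-SVP to ωB97M-V/def2-TZVP//B3LYP-D3(BJ)/def2-SVP, in electronic energy in the gas phase, lowers the barrier, counted from the minimum at the reactant end of the path, by 2.4 kcal/mol.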